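`O=c1o[cH:1][cH:7][cH:5][c:2]1C(F)(F)F.O=[N+]([O-])c1ccc([C:6]#[CH:8])cc1>>O=C1O[C@H:1]2[CH:7]=[CH:5][C@:2]1(C(F)(F)F)[C:6](c1ccc([N+](=O)[O-])cc1)=[CH:8]2`

`O=c1o[cH:1][cH:7][cH:5][c:2]1C(F)(F)F.CC(C)(C)[C:6]#[CH:8]>>CC(C)(C)[C:6]1=[CH:8][C@H:1]2OC(=O)[C@:2]1(C(F)(F)F)[CH:5]=[CH:7]2`

The two reactions drawn here belong to one class: read from left to right, each is a Diels-Alder reaction of a 2-pyrone with an alkyne.

Both the 4-nitrophenyl member and the tert-butyl member start from one and the same diene, a pyrone carrying a trifluoromethyl group. The pyrone is a six-membered ring of five carbons and one oxygen, with a carbonyl carbon in the ring next to that oxygen. Going round the ring, the ring oxygen is bonded to C1, then come C7 and C5, each bearing hydrogen, and then C2, which bears the trifluoromethyl group and is bonded to the carbonyl carbon. In each member the partner is a terminal alkyne, whose end carbon C8 bears hydrogen and whose inner carbon C6 bears the group that varies. Two bonds form in both members: C2-C6 and C1-C8. No bond breaks as drawn. Within the pyrone, C2-C5 drops to a single bond, C7-C1 drops to a single bond and C5-C7 rises to a double bond. In the alkyne, C6-C8 drops to a double bond. The one changed group sits on C6, an atom that gains a bond: a 4-nitrophenyl group in the 4-nitrophenyl member, a tert-butyl group in the tert-butyl member. Each product is a bridged bicyclic lactone with C1 and C2 as bridgeheads, joined by the C5-C7 double bond, by the C6-C8 double bond and by the ester unit of ring oxygen and carbonyl carbon.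

Each structure is the one optimised at B3LYP-D3(BJ)/def2-SVP, whatever the level of its energy; a barrier means, for both members, the height above the separated molecules; electronic energy and the gas phase hold for every barrier here; gaps of 1.0 kcal/mol or less are left uncalled.

For the 4-nitrophenyl member the barrier at B3LYP-D3(BJ)/def2-SVP is 15.3 kcal/mol, for the tert-butyl member it is 18.9 kcal/mol; the gap is 3.6 kcal/mol, and the lower barrier is the 4-nitrophenyl member's.

At ωB97M-V/def2-TZVP the calculation gives 23.6 kcal/mol for the 4-nitrophenyl member and 26.0 kcal/mol for the tert-butyl member, a gap of 2.4 kcal/mol with the 4-nitrophenyl member as the lower.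

Set against B3LYP-D3(BJ)/def2-SVP, ωB97M-V/def2-TZVP moves the 4-nitrophenyl member's barrier by +8.3 kcal/mol and the tert-butyl member's by +7.1 kcal/mol; with its sign, as the tert-butyl member's barrier less the 4-nitrophenyl member's, the gap reads +3.6 kcal/mol and then +2.4 kcal/mol: a move of 1.2 kcal/mol.

Among 533 counted pairs that 315 reactions of the class form, the sizes of the moves have these medians: 4.6 kcal/mol for a barrier, 0.6 kcal/mol for a gap; for eight of ten gaps the move is 1.4 kcal/mol or less; counted over the 344 pairs whose gap is called at B3LYP-D3(BJ)/def2-SVP: the same order at ωB97M-V/def2-TZVP in 251, the other order in 14, too close to call in 79; this pair is among those counted.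

When a further pair of the class is taken up, carry the gap over from B3LYP-D3(BJ)/def2-SVP to ωB97M-V/def2-TZVP unchanged and allow 1.4 kcal/mol, which covers eight cases of ten; against a gap's 0.6 kcal/mol, a barrier's own median move is 4.6 kcal/mol: twice as much or more; what is counted is how the change of level carries through a pair, not the error of either level.

Worked on this pair: a move of 1.2 kcal/mol, within the 1.4 kcal/mol that eight of ten keep; the order of the two holds, with the 4-nitrophenyl member the lower at B3LYP-D3(BJ)/def2-SVP as at ωB97M-V/def2-TZVP.

How often such an estimate holds was counted on some computed cases of the class; for further cases it may hold less often.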